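`CC(C)(C)[N:1]=[N+:3]=[N-:2].C[C:5]#[C:7]Br>>CC(C)(C)[n:1]1[n:3][n:2][c:7](Br)[c:5]1C`

`FC(F)(F)c1cccc([N:1]=[N+:3]=[N-:2])c1.C[C:5]#[C:7]Br>>C[c:5]1[n:1](-c2cccc(C(F)(F)F)c2)[n:3][n:2][c:7]1Br`

Taken from left to right as drawn, each of the two reactions is a 1,3-dipolar cycloaddition of an azide to an alkyne.

In both the tert-butyl member and the 3-(trifluoromethyl)phenyl member, the left-hand side holds the same alkyne, `C[C:5]#[C:7]Br`, with a methyl group on C5, a bromine atom on C7 and a triple bond between these two carbon atoms. Beside it stands an azide, a chain of three nitrogen atoms in the sequence N1, N3, N2, drawn with a positive formal charge on N3 and a negative formal charge on N2. The right-hand side of each reaction is a single molecule, built around a five-membered ring that runs N1, N3, N2, C7, C5 and back to N1. Two bonds are new there: N1-C5 and N2-C7. Gone are the triple bond between C5 and C7 and the formal charges on N3 and N2. The one group changed from one member to the other stands on N1: a tert-butyl group in the tert-butyl member, a 3-(trifluoromethyl)phenyl group in the 3-(trifluoromethyl)phenyl member. On both sides of each reaction this group is bonded directly to N1, an atom that gains a new bond. In the tert-butyl member the link to N1 is a carbon atom carrying three methyl groups. In the 3-(trifluoromethyl)phenyl member it is a carbon atom of a benzene ring, and the trifluoromethyl group stands on that ring with one ring carbon atom between it and the link.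

Both reaction energies are defined alike: the difference between the separate, relaxed molecules of the two sides, with the left-hand side subtracted; lower means further towards the negative; at 1.0 kcal/mol or less apart, two reaction energies are too close to call; only the level changes; the reaction energies stay electronic and in the gas phase; at neither level is a structure relaxed again: reactants and products stand as optimised at B3LYP-D3(BJ)/def2-SVP.

The tert-butyl member's reaction energy at B3LYP-D3(BJ)/def2-SVP amounts to -73.6 kcal/mol, the 3-(trifluoromethyl)phenyl member's to -72.2 kcal/mol: the tert-butyl member is lower in reaction energy by 1.4 kcal/mol.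

At B3LYP-D3(BJ)/def2-TZVP the reaction energy of the tert-butyl member is -66.2 kcal/mol and that of the 3-(trifluoromethyl)phenyl member -65.6 kcal/mol; with a difference of 0.6 kcal/mol no lower member is named.

Run the 3-(trifluoromethyl)phenyl member's reaction forwards and the tert-butyl member's backwards, on paper: the energy of that exchange is the 3-(trifluoromethyl)phenyl member's reaction energy less the tert-butyl member's.

From B3LYP-D3(BJ)/def2-SVP to B3LYP-D3(BJ)/def2-TZVP, +7.4 kcal/mol is the shift of the tert-butyl member's reaction energy and +6.6 kcal/mol that of the 3-(trifluoromethyl)phenyl member's; the difference was +1.4 kcal/mol and becomes +0.6 kcal/mol: a change of 0.8 kcal/mol.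

The count for this class covers 697 pairs built from 504 reactions: one reaction energy shifts by 8.3 kcal/mol and a pair's difference by 0.5 kcal/mol (median sizes); in eight pairs out of ten the difference changes by 0.9 kcal/mol at most; 438 pairs can be ranked at B3LYP-D3(BJ)/def2-SVP, and at B3LYP-D3(BJ)/def2-TZVP the ranking is unchanged in 390, reversed in none and lost, as too close, in 48; the pairs counted for the class include this pair.

For a pair of the class that was not counted, estimate the difference at B3LYP-D3(BJ)/def2-TZVP by the one at B3LYP-D3(BJ)/def2-SVP; eight times out of ten the two lie within 0.9 kcal/mol; the lower member stays the lower in 390 of 438 pairs that can be ranked; single reaction energies are shifted at least twice as much, 8.3 kcal/mol against 0.5 kcal/mol in the median; what is measured is the change of level, not the error of either level.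

Held against that rule, this pair's difference changes by 0.8 kcal/mol, within the rule's 0.9 kcal/mol; the tert-butyl member lies lower at B3LYP-D3(BJ)/def2-SVP, while at B3LYP-D3(BJ)/def2-TZVP no lower member can be named.

How often such an estimate holds was counted on some computed cases of the class; for further cases it may hold less often.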